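`C=C[C:4]#[N+:8][O-:1].CC/[CH:5]=[N:6]/C`

Two bonds have to be made, C4-N6 and O1-C5, in the reaction `C=C[C:4]#[N+:8][O-:1].CC/[CH:5]=[N:6]/C>>C=C[C:4]1=[N:8][O:1][C@@H:5](CC)[N:6]1C`. The step drawn here, read from left to right, is a 1,3-dipolar cycloaddition of a nitrile oxide to an imine.

On the left, C4 carries the vinyl group and is drawn with a triple bond to N8. N8 bears the positive formal charge, and O1, bonded to N8, bears the negative one. In the other partner, C5 carries the ethyl group and a hydrogen and is drawn with a double bond to N6, and N6 carries the methyl group.

On the right, C4-N8 is drawn as a double bond, and N6-C5 drops to a single bond. O1 stays bonded to N8 and has C5 as its second neighbour. N6 ends with three neighbours: C5, C4 and the methyl carbon. C5 sits between O1 and N6 and carries four different groups. The formal charges are gone, and the carbon-carbon double bond of the vinyl group is drawn alike on both sides. The atoms C4, N8, O1, C5 and N6 make up a five-membered ring, with the vinyl group on C4 outside it.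

Now to the path. For its energies, unless something else is named, barriers are counted from the complex of the two partners and given in electronic energy, in the gas phase, at B3LYP-D3(BJ)/def2-SVP. The bond orders are of Wiberg's kind, in the IAO basis. The pairs to look at are C4 with N6 and O1 with C5. 3% of the way along the stretch of the path in which the bonds change, the electronic energy at B3LYP-D3(BJ)/def2-SVP in the gas phase lies 8.9 kcal/mol above the complex of the two partners; C4-N6 measures 2.39 Å (bond order 0.08), O1-C5 measures 2.64 Å (0.05).

Where on the path does the transition state lie? The transition state comes at 23% of the stretch of the path in which the bonds change.

How high is it? The calculation finds a barrier of 13.6 kcal/mol above the complex of the two partners, in electronic energy at B3LYP-D3(BJ)/def2-SVP in the gas phase. Beside it stands a barrier of 15.6 kcal/mol above the complex of the two partners, in electronic energy at ωB97M-V/def2-TZVP//B3LYP-D3(BJ)/def2-SVP in the gas phase.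

How much of their change in bond order have C4-N6 and O1-C5 made at that saddle point? The two forming bonds have made 23% of their change in bond order at the transition state, on average: by that measure (under 40% early, over 60% late) it is early; where it lies on the way, in per cent of the stretch, is another measure.

Do C4-N6 and O1-C5 change together, or one after the other? Along the path O1-C5 lags behind C4-N6. In figures, C4-N6 is half changed at 33% of the stretch of the path in which the bonds change, and O1-C5 is half changed at 69% of that stretch. The path runs in two stages through a single transition state, with no minimum between them.

Back to the pairs C4 with N6 and O1 with C5, now in the ring. 99% of the way along the stretch of the path in which the bonds change, the electronic energy at B3LYP-D3(BJ)/def2-SVP in the gas phase lies 27.2 kcal/mol below the complex of the two partners; C4-N6 measures 1.43 Å (bond order 1.01), O1-C5 measures 1.50 Å (0.87).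

The point at 99% of that stretch is not the path's end: its energy stands 3.7 kcal/mol above the minimum at the product end of the path. The step has a reaction energy that comes to -30.9 kcal/mol between the minima at the two ends of the path, in electronic energy at B3LYP-D3(BJ)/def2-SVP in the gas phase. With the geometries unchanged, a better level, ωB97M-V/def2-TZVP, gives this step a reaction energy of -38.9 kcal/mol.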